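Which bonds have to be made and broken in `CS[C@H]1C[C@@H:9]2[CH:3]=[N:1][C@@:7]1(c1ccccc1)[N:4]=[N:8]2>>CS[C@H]1C[CH:9]=[CH:3][N:1]=[C:7]1c1ccccc1.[N:8]#[N:4]`? Two have to break, C7-N4 and N8-C9. As drawn, from left to right, this step is a retro-Diels-Alder loss of dinitrogen from the bicyclic adduct of an azine and an alkene.

What are you looking at on the left? The skeleton has two bridgehead carbons, C7 and C9, joined by three bridges of two atoms each. One bridge is the nitrogen pair N4 and N8, doubly bonded to each other, with N4 on C7 and N8 on C9. The second is C3 and N1, also doubly bonded, with N1 on C7 and C3 on C9; C3 carries one hydrogen. The third runs from a methylene carbon on C9 to a carbon on C7 that bears a methylthio group. And what sits on the bridgeheads themselves? C7 carries the phenyl group, and C9 carries one hydrogen.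

What becomes of the atoms that lose those two bonds? No bond joins atoms that were apart. N4-N8, a double bond in the reactant, is the triple bond of dinitrogen, a molecule of its own. The other product is a six-membered ring with one nitrogen, N1. In it C7-N1 rises to a double bond, C3-N1 drops to a single bond, and C9-C3 rises to a double bond. There C7 bears the phenyl group, and C9 and C3 bear one hydrogen each.

Counted from the reactant at its lowest located minimum: electronic energies, gas phase, geometries from B3LYP-D3(BJ)/def2-SVP throughout. Between B3LYP/def2-SVP and B3LYP-D3(BJ)/def2-SVP this step's barrier moves by +0.4 kcal/mol: from 9.1 kcal/mol to 9.5 kcal/mol. Its class, 376 steps computed alike, has a median of +0.3 kcal/mol for that change, with eight of ten from +0.1 kcal/mol to +0.6 kcal/mol: this step lies inside that span. A small median move, +0.3 kcal/mol: the allowance is what to mind; the barrier at B3LYP-D3(BJ)/def2-SVP of a next step computed alike is estimated by its barrier at B3LYP/def2-SVP with the class's median added, give or take 0.3 kcal/mol: it held in eight of ten or more of these steps. Left as it stands, this step's 9.1 kcal/mol at B3LYP/def2-SVP lies 0.4 kcal/mol from its barrier at B3LYP-D3(BJ)/def2-SVP; once the median is added the distance is 0.1 kcal/mol (the sum: 9.4 kcal/mol): within the allowance. The 376 steps counted include this step.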